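Start with the groups on the reacting atoms in this reaction: `CC(=O)[CH:2]=[N+:5]=[N-:4].C[N:6]=[CH2:1]>>CC(=O)[C@H:2]1[N:5]=[N:4][N:6](C)[CH2:1]1`. The step drawn here, read from left to right, is a 1,3-dipolar cycloaddition of a diazo compound to an imine.

What do you see on each molecule? On the left stands `CC(=O)[CH:2]=[N+:5]=[N-:4]`. Its carbon C2 carries one hydrogen and an acetyl group, so a carbonyl carbon sits right next to a reacting atom. C2 is doubly bonded to N5, N5 carries a formal positive charge, and N5 is doubly bonded to the end atom N4, which carries a formal negative charge. You are looking at three reacting atoms in a row, C2, N5 and N4, and N4 has no substituent at all.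

What about the partner? It is `[CH2:1]=[N:6]C`. Its C1 is a methylene end with two hydrogens, doubly bonded to N6, and N6 carries a methyl group.

Which atoms have to meet? Follow the labels across the arrow: C2-C1 forms and N4-N6 forms, and these two new bonds join the two molecules at both ends. C2-N5 drops to a single bond, and C1-N6 drops to a single bond. And N5-N4? You see it drawn as a double bond on both sides of the arrow, so the drawing by itself shows you no change there.

What do you get? The product is `CC(=O)[C@@H:2]1[CH2:1][N:6](C)[N:4]=[N:5]1`, a neutral ring of five atoms, two carbons and three nitrogens. In it, C2 bears its hydrogen, the acetyl group, C1 and N5, while N6 bears the methyl group, C1 and N4.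

Both barriers are electronic energies in the gas phase, counted from the separated molecules, on geometries from B3LYP-D3(BJ)/def2-SVP. The barrier of this step: 26.4 kcal/mol at B3LYP/def2-SVP; 19.8 kcal/mol at B3LYP-D3(BJ)/def2-SVP; the move, -6.6 kcal/mol. That move has a median of -8.5 kcal/mol in its class (54 steps computed alike) and runs from -10.2 kcal/mol to -6.6 kcal/mol in eight of ten: this step lies at the upper edge of that span. The barrier at B3LYP/def2-SVP with the class's median added came within 1.9 kcal/mol of the barrier at B3LYP-D3(BJ)/def2-SVP in eight of ten or more of these steps: allow for as much on a next step of the class. For this step too the sum came within the allowance: 17.9 kcal/mol, 1.9 kcal/mol from its barrier at B3LYP-D3(BJ)/def2-SVP; with nothing added the two barriers lie 6.6 kcal/mol apart; this step is itself among the 54 steps counted.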